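The bonds to be made and broken are read from the reaction as drawn, `CC[C@@H:2]1[C:6](=O)[C:3](OC)=[C:1]1OC>>CC/[CH:2]=[C:1](\OC)[C:3](OC)=[C:6]=O`. The step drawn here, read from left to right, is an electrocyclic ring opening of a cyclobutenone to a vinylketene. The one bond that breaks is C6-C2, the ring bond between the ketone carbon and the saturated ring carbon, and no new link between two separate atoms takes its place. The other changes are changes of order between atoms that stay bonded. C1-C2 rises to a double bond, C6-C3 rises to a double bond, and C3-C1 drops to a single bond. On the left stands a cyclobutenone, a four-membered carbocycle holding a ketone and one double bond within the ring. On the right stands an open-chain vinylketene, in which an alkene is joined through a single bond to a ketene. A methoxy group sits on C1 and another on C3, the two alkene carbons of the reactant. C2 carries the ethyl group and one hydrogen; it is a stereocentre on the left and an alkene carbon on the right. C6 is the ketone carbon on the left and the central carbon of the ketene on the right. The product is drawn as the Z isomer at C1-C2, with the ethyl group and the methoxy group of C1 on one side of that double bond. The class is one in which one molecule becomes another; each reaction energy is the difference between the minima at the two ends of the path: what the product side has, less what the reactant side has; a single level serves throughout, B3LYP-D3(BJ)/def2-SVP in the gas phase, for geometries and harmonic frequencies too. The correction of this step is -1.5 kcal/mol: its reaction energy is 18.3 kcal/mol in electronic energy and 16.8 kcal/mol with zero-point energy. With the count of molecules unchanged no vibration is won from free motion or lost to it; each vibration holds zero-point energy even at absolute zero, and the correction comes from how stiff the vibrations are on either side. Leaving the class aside and counting all 550 computed steps in which one molecule becomes another, none larger than 23 non-hydrogen atoms, around a median of +0.3 kcal/mol, four in five of the corrections lie from -1.0 kcal/mol to +2.1 kcal/mol; so a step of no known class is estimated by its electronic reaction energy unchanged, with 1.8 kcal/mol as the margin. Counting this class alone, 127 steps give a median correction of -0.9 kcal/mol, four in five between -1.3 kcal/mol and -0.5 kcal/mol; this step lies under that range. The reaction energy with zero-point energy of a further step of this class is estimated by its electronic reaction energy less 0.9 kcal/mol, the margin being 0.4 kcal/mol (how far that range reaches from its median); the two margins come from how far the corrections scatter; the error of the level itself is in neither. Worked on this step, the rule by the count of molecules keeps 18.3 kcal/mol; computed: 16.8 kcal/mol; 1.5 kcal/mol apart, inside the count's margin of 1.8 kcal/mol. Worked with the class's median, 18.3 kcal/mol less 0.9 kcal/mol comes to 17.4 kcal/mol, 0.6 kcal/mol from the computed 16.8 kcal/mol, outside the class's margin of 0.4 kcal/mol; on this step the class's rule is the closer of the two.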